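I begin with what is drawn. `[CH:9]#[N+:4][S-:6]` is a chain of three heavy atoms. C9 sits at one end and bears one hydrogen. N4 sits in the middle with a formal plus charge. S6 sits at the other end with a formal minus charge. Then `CC(C)(C)C(=O)[CH:2]=[CH2:5]`. It is an alkene with two different ends. C2 carries a ketone carbonyl, and a tert-butyl group is bonded to that carbonyl carbon. C5 is a bare methylene end. I see two ways for the ends of the chain to meet the ends of the alkene, and I write both down.

Here is one: `[CH:9]#[N+:4][S-:6].CC(C)(C)C(=O)[CH:2]=[CH2:5]>>CC(C)(C)C(=O)[C@H:2]1[S:6][N:4]=[CH:9][CH2:5]1`. C9-C5 forms and S6-C2 forms. C2 ends up bonded to sulfur, and this is the substituted carbon at sulfur path. Here is the other: `[CH:9]#[N+:4][S-:6].CC(C)(C)C(=O)[CH:2]=[CH2:5]>>CC(C)(C)C(=O)[C@H:2]1[CH:9]=[N:4][S:6][CH2:5]1`. C9-C2 forms and S6-C5 forms. C2 ends up bonded to the carbon of the chain, and this is the substituted carbon at carbon path. Two bonds form on each path. C5-C2 drops to a single bond on both, and C9-N4 ends as a double bond on both. Each product is a five-membered ring. The question is orientation: which end of the chain goes to C2?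

A forecaster reasoned from these drawings alone. The forecaster reasoned that sulfur would be the nucleophilic end of the chain. It reasoned that C5 would be the electron-poor carbon of the alkene, with the ketone drawing density through C2. The forecaster expected that S6 would pair with C5 and C9 with C2. The forecaster argued that sulfur on C2 would give worse orbital matching. It thought that the large sulfur would also press against the acyl group on C2. The forecaster expected that both arguments would point the same way, and that the gap would be clear. The forecaster expected that the substituted carbon at carbon path would have the lower barrier.

For the energies, barriers are counted from the separated molecules; unless something else is named they are given in electronic energy, in the gas phase, at ωB97M-V/def2-TZVP//B3LYP-D3(BJ)/def2-SVP. The blind forecast that the substituted carbon at carbon path would have the lower barrier does not hold: the barrier in electronic energy above the separated molecules at ωB97M-V/def2-TZVP//B3LYP-D3(BJ)/def2-SVP in the gas phase on the substituted carbon at carbon path, 6.2 kcal/mol, is higher than that on the substituted carbon at sulfur path, 4.0 kcal/mol. As to the size of the gap, the blind forecast of 2.5 kcal/mol for the gap by which the substituted carbon at carbon path would lie below the other, both barriers taken in electronic energy above the separated molecules at ωB97M-V/def2-TZVP//B3LYP-D3(BJ)/def2-SVP in the gas phase, came out 4.7 kcal/mol too large.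

I hold on to those two barriers and turn to geometry. How far apart are the reacting atoms at each saddle point? I take the substituted carbon at sulfur path. The optimised structure has C9-C5 at 2.25 Å and S6-C2 at 2.93 Å at the transition state of the substituted carbon at sulfur path. For how far a bond has come, bond orders are Wiberg bond orders in the IAO basis, at B3LYP-D3(BJ)/def2-SVP. On this closure, C9-C5 has made 26% of its change in bond order at the transition state of the substituted carbon at sulfur path, and S6-C2 has made 18% of its change in bond order.

I ask the same questions of the substituted carbon at carbon path. Its saddle point has C9-C2 at 2.35 Å and S6-C5 at 2.62 Å at the transition state of the substituted carbon at carbon path. Here C9-C2 has made 24% of its change in bond order, and S6-C5 has made 32% of its change in bond order.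

Where do the two saddle points stand along their paths? The transition state is early in both paths.

Now I put the two barriers side by side. The barrier in electronic energy above the separated molecules at ωB97M-V/def2-TZVP//B3LYP-D3(BJ)/def2-SVP in the gas phase of the substituted carbon at sulfur path lies 2.2 kcal/mol below that of the substituted carbon at carbon path. I commit to the verdict: the substituted carbon at sulfur path is favoured over the substituted carbon at carbon path, of the paths computed.

The two rings remain to be compared. For the products, the reaction energy in electronic energy between the separate, relaxed molecules of the two sides at ωB97M-V/def2-TZVP//B3LYP-D3(BJ)/def2-SVP in the gas phase on the substituted carbon at sulfur path, -54.1 kcal/mol, is lower than that on the substituted carbon at carbon path, -51.6 kcal/mol.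

I finish with the same two saddle points once again: the barrier in electronic energy above the separated molecules at B3LYP-D3(BJ)/def2-SVP in the gas phase on the substituted carbon at sulfur path, -0.9 kcal/mol, is lower than that on the substituted carbon at carbon path, 2.0 kcal/mol.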